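`O=C[C:9]([O:3][CH2:5][C:2]#[CH:1])=[CH2:8]`

C8-C1 and O3-C5 are the two bonds to watch in `O=C[C:9]([O:3][CH2:5][C:2]#[CH:1])=[CH2:8]>>O=C[C:9](=[O:3])[CH2:8][CH:1]=[C:2]=[CH2:5]`. C8-C1 forms and O3-C5 breaks. The step drawn here, read from left to right, is a propargyl Claisen-type [3,3]-sigmatropic rearrangement to an allene.

What do you have on the left? The reactant `[CH:1]#[C:2][CH2:5][O:3][C:9](=[CH2:8])C=O` is an ether, and O3 links its two carbon arms. On one side stands C9, which has a double bond to the methylene end C8 and also carries an aldehyde group. On the other side stands the methylene C5, joined to C2, and C2 has a triple bond to the terminal carbon C1, which bears one hydrogen.

And on the right? The product `[CH2:5]=[C:2]=[CH:1][CH2:8][C:9](=[O:3])C=O` has two carbonyl groups on neighbouring carbons. C9 holds O3 as a ketone oxygen and stays joined to the aldehyde carbon. C8 is now a methylene between C9 and C1. The chain ends in the allene made of C1, C2 and C5, with C5 as its methylene end.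

Now walk round the atoms yourself, and you will find four further bonds to account for. C9-O3 rises to a double bond. C8-C9 drops to a single bond. C5-C2 rises to a double bond. C2-C1 is a triple bond in the reactant and a double bond in the product. Notice that no atom enters or leaves: the same molecule simply has its skeleton joined up differently.

Which atoms take part? At the saddle point the reacting atoms form a ring of six atoms: go from C8 to C9, on to O3, C5, C2 and C1, and back to C8.

What does this step bear at those atoms? Look at C9 again: the aldehyde group sits right there, and it is the one substituent on the reacting atoms. C8 and C5 each carry two hydrogens, C1 carries one, and C2 carries none. With that in view, you can ask how far the two bonds have come at the saddle point.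

How far a bond has come means the share that it has made of its change in Wiberg bond order between the path's two ends; energies are electronic, at B3LYP-D3(BJ)/def2-SVP, in the gas phase, counted from the minimum at the reactant end of the path. 25.8 kcal/mol is the barrier, -21.3 kcal/mol the reaction energy. The saddle point in numbers: C8-C1 1.97 Å (bond order 0.46) and O3-C5 1.56 Å (bond order 0.75). There the two forming and breaking bonds have come 33% of their way on the mean; in its class, 206 steps computed alike, the median is 39% and eight of ten lie between 35% and 40%: this step lies under the lower end of that span. Cut in two at their median reaction energy, -23.6 kcal/mol, these steps part so: the more downhill half has its saddle points at a median of 38%, the other half at 40%: in this class the bonds have come less far at the saddle points of the more downhill steps; this step is of the less downhill half. Three classes, computed alike and ordered by their median reaction energies, each with that median and, behind it, the median of how far the bonds have come at its saddle points: 63 steps of the kind a 1,3-dipolar cycloaddition of a nitrile imine to a nitrile: -79.2 kcal/mol, 17%; this step's own class, 206 steps: -23.6 kcal/mol, 39%; 35 steps of the kind a [2+2] cycloreversion of a cyclobutanone to a ketene and an alkene: +22.7 kcal/mol, 52%. A next step of this step's class has 4 points to allow for around the class's median: eight of ten or more of its steps keep within that; less far the more downhill that next step is.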